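Three bonds have to be made or broken in `C[Se@:4]([C@@H:1](C#N)[CH3:2])=[O:5]>>N#C[CH:1]=[CH2:2].C[Se:4][OH:5]`: H2-O5 forms, while H2-C2 and C1-Se4 break. The step drawn here, read from left to right, is a selenoxide syn elimination.

The reactant, `[CH3:2][C@H:1](C#N)[Se@@:4](C)=[O:5]`, is one molecule with no formal charges as drawn. Its selenium atom, Se4, carries three partners: a methyl group, the oxygen O5 through a double bond, and the carbon C1. C1 carries one hydrogen, a cyano group and C2, which is a methyl carbon. H2 is one of the three hydrogens on C2. Both C1 and Se4 are drawn as stereocentres. The oxygen that receives H2 is bonded to the selenium that holds C1, and H2 stands on the carbon next to C1, so the reacting atoms run in one unbroken chain: O5, Se4, C1, C2, H2. At the saddle point these reacting atoms form a ring of five atoms, closed between H2 and O5. The cyano group and the methyl group on selenium are attached to this chain, and none of their own bonds stands among those that change. Two further bonds change order in the same step: C2-C1 rises to a double bond, and Se4-O5 drops to a single bond.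

Two molecules come out of the step. In `[CH2:2]=[CH:1]C#N` the new double bond joins C1 and C2, and the cyano group stays on C1. In `C[Se:4][OH:5]` the selenium bears the methyl group and O5, and O5 now bears the former H2.

Electronic energies in the gas phase, barriers from the reactant at its lowest located minimum; both levels on geometries from B3LYP-D3(BJ)/def2-SVP. 16.1 kcal/mol at B3LYP-D3(BJ)/def2-SVP, 25.6 kcal/mol at ωB97M-V/def2-TZVP: this step's barrier moves by +9.5 kcal/mol between the two. The class's own record, 35 steps computed alike: a median move of +7.7 kcal/mol, eight of ten from +6.2 kcal/mol to +8.5 kcal/mol: this step lies over the upper end of that span. In eight of ten or more of these steps the class's median, added to the barrier at B3LYP-D3(BJ)/def2-SVP, gave the barrier at ωB97M-V/def2-TZVP to within 1.5 kcal/mol: on a next step of the class computed alike allow for that much. This step's own sum, 23.8 kcal/mol, misses its barrier at ωB97M-V/def2-TZVP by 1.8 kcal/mol: more than the allowance; taken as it is, the barrier at B3LYP-D3(BJ)/def2-SVP misses that at ωB97M-V/def2-TZVP by 9.5 kcal/mol; this step is itself among the 35 steps counted.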